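Exam question: trace the step `[cH:4]1[cH:5][n:6][n:9][cH:3][n:8]1.COC(=O)[C:2](SC)=[CH2:1]>>COC(=O)[C@@:2]1(SC)[C@H:5]2[CH:4]=[N:8][C@H:3]([N:9]=[N:6]2)[CH2:1]1` along its path from the reactant end to the product end.

The bonds to be made are C5-C2 and C3-C1, and no bond is drawn as broken outright. C2-C1 drops to a single bond. C5-N6, N9-C3, C3-N8 and C4-C5 drop to single bonds as well, while N6-N9 and C4-N8 rise to double bonds. The six-membered ring of `[cH:4]1[cH:5][n:6][n:9][cH:3][n:8]1` holds the carbons C3, C4 and C5 and the nitrogens N6, N8 and N9. N6 and N9 are neighbours, N8 stands between C3 and C4, and C3 stands between N8 and N9. C5 stands between C4 and N6, so C3 and C5 lie opposite each other in the ring. In `[CH2:1]=[C:2](SC)C(=O)OC` the double bond joins the methylene end C1 to C2, and C2 carries the methylthio group and the methyl ester group. C1 goes to C3 and C2 goes to C5. In `COC(=O)[C@:2]1(SC)[CH2:1][C@@H:3]2[N:8]=[CH:4][C@H:5]1[N:6]=[N:9]2` C3 and C5 are bridgeheads joined by three bridges of two atoms each: C1 and C2, N9 and N6, N8 and C4.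

As drawn, from left to right, this step is a Diels-Alder reaction of an azine with an alkene.

Two conventions apply to all that comes next. Unless something else is named, an energy here is an electronic energy at B3LYP-D3(BJ)/def2-SVP in the gas phase, and a barrier is counted from the complex of the two partners. The charges are IAO charges and the bond orders are of Wiberg's kind, in the IAO basis.

The atoms to look at are C5 and C2, and C3 and C1, the ends of the two new bonds: 4% into the stretch of the path in which the bonds change, the electronic energy at B3LYP-D3(BJ)/def2-SVP in the gas phase stands at 9.6 kcal/mol above the complex of the two partners; C5-C2 is 2.78 Å long (bond order 0.04), C3-C1 is 2.44 Å long (0.09).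

Where does the transition state lie? 46% of the stretch of the path in which the bonds change lies before the transition state. The two forming bonds have made 42% of their change in bond order at the transition state, on average: by that measure (under 40% early, over 60% late) it is central; where it lies on the way, in per cent of the stretch, is another measure. The climb to this saddle point comes out as a 24.0 kcal/mol barrier above the complex of the two partners, in electronic energy at B3LYP-D3(BJ)/def2-SVP in the gas phase. The same geometry carries a 27.3 kcal/mol barrier above the complex of the two partners, in electronic energy at ωB97M-V/def2-TZVP//B3LYP-D3(BJ)/def2-SVP in the gas phase. The transition state is s-cis: the non-reacting carbonyl group on C2 has its oxygen on the same side of its bond to C2 as the double bond C2-C1.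

Do the two new bonds change together or one after the other? Along the path C3-C1 changes before C5-C2. C3-C1 is half changed at 42% of the stretch of the path in which the bonds change, and C5-C2 is half changed at 67% of that stretch. The path runs in one stage.

Now C5-C2 and C3-C1 once more: 100% into the stretch of the path in which the bonds change, the electronic energy at B3LYP-D3(BJ)/def2-SVP in the gas phase stands at 4.7 kcal/mol above the complex of the two partners; C5-C2 is 1.70 Å long (bond order 0.84), C3-C1 is 1.57 Å long (0.93). From the point at 100% of that stretch the energy has 5.6 kcal/mol yet to fall to the minimum at the product end of the path. The calculation gives a -0.9 kcal/mol reaction energy between the minima at the two ends of the path, in electronic energy at B3LYP-D3(BJ)/def2-SVP in the gas phase. For steps of this kind the more reliable ωB97M-V/def2-TZVP puts the reaction energy about 6 kcal/mol lower than B3LYP-D3(BJ)/def2-SVP does, which would make it about -7 kcal/mol for this step.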